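The reactant end of the path comes first, before any bond has started to change. Two molecules stand there, `Cl[C:3]#[N+:1][O-:7]` and `N#CC[N:5]=[CH2:2]`. The step as a whole is `Cl[C:3]#[N+:1][O-:7].N#CC[N:5]=[CH2:2]>>N#CC[N:5]1[C:3](Cl)=[N:1][O:7][CH2:2]1`. As drawn, from left to right, this step is a 1,3-dipolar cycloaddition of a nitrile oxide to an imine.

The nitrile oxide is a short chain. It runs from a chlorine atom through C3 to N1 and on to O7. As drawn, C3 and N1 share a triple bond, N1 carries a formal positive charge and O7 a formal negative charge. C3 has two neighbours, the chlorine atom and N1. N1 also has two, C3 and O7, and O7 is bonded to N1 alone. None of these three atoms bears hydrogen, and the chlorine atom is the one substituent of this molecule.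

The imine has a double bond between N5 and C2. C2 is a methylene end: it bears two hydrogens and no other group. N5 bears the remainder of the molecule, a cyanomethyl group, whose methylene carbon stands next to N5 and carries the cyano group. The atoms of that group have no labels, for none of its bonds changes in this step.

Two new bonds have to be made, and each joins one molecule to the other. C3-N5 forms between the carbon that bears the chlorine atom and the nitrogen that bears the cyanomethyl group. O7-C2 forms between the negatively charged oxygen and the methylene end. No bond breaks. C3-N1 drops to a double bond, and N5-C2 drops to a single bond. N1 and O7 carry no formal charge in the product.

In the product, a ring closes through N5, C3, N1, O7 and C2 and back to N5. C3 now has three neighbours: the chlorine atom, N1 and N5. N5 also has three: C3, C2 and the methylene carbon of the cyanomethyl group. C2 stands between O7 and N5 and still bears its two hydrogens.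

At the saddle point, the reacting atoms form a ring of five atoms.

How far a bond has come means the share that it has made of its change in Wiberg bond order between the path's two ends; energies are electronic, at B3LYP-D3(BJ)/def2-SVP, in the gas phase, counted from the complex of the two partners. The barrier comes to 10.7 kcal/mol, the reaction energy to -41.7 kcal/mol. The saddle point in numbers: C3-N5 2.10 Å (bond order 0.28) and O7-C2 2.38 Å (bond order 0.19). The 35 steps of its class, computed alike, have a median of 24% for how far the two forming bonds have come at the saddle point, and eight of ten lie between 20% and 27%; here it is 22% on the mean: this step lies inside that span. Cut in two at their median reaction energy, -33.2 kcal/mol, these steps part so: the more downhill half has its saddle points at a median of 23%, the other half at 25%: in this class the bonds have come less far at the saddle points of the more downhill steps; this step is of the more downhill half. Beside two other classes computed alike, from the most downhill on, each with its median reaction energy and the median of how far the bonds have come at its saddle points: 126 steps of the kind a 1,3-dipolar cycloaddition of an azomethine imine to an alkene: -37.4 kcal/mol, 31%; this step's own class, 35 steps: -33.2 kcal/mol, 24%; 495 steps of the kind a cheletropic loss of sulfur dioxide from a 3-sulfolene to a diene: +1.0 kcal/mol, 54%. On a next step of this step's class allow for 4 points to either side of the class's median: eight of ten or more of its steps lie within that; less far the more downhill that next step is. At the more reliable ωB97M-V/def2-TZVP the median reaction energy for the cheletropic loss of sulfur dioxide from a 3-sulfolene to a diene would be about +14 kcal/mol in place of +1.0 kcal/mol.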